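Which bonds have to be made and broken in `C[Si](C)(C)C/[C:6](=[N:8]\C)[C:4](C)=[N+:1]=[N-:5]>>C[Si](C)(C)C[c:6]1[n:8](C)[n:5][n:1][c:4]1C`, and how high is the barrier of this step?

The step drawn here, read from left to right, is a ring closure of an alpha-diazoimine to a 1,2,3-triazole.

The one bond to make is N8-N5, between the imine nitrogen and the terminal nitrogen of the diazo group. Nothing comes apart: every bond of the reactant still joins the same two atoms in the product. Three bonds of the chain change their drawn order: N8-C6 and C4-N1 drop to single bonds, and C6-C4 rises to a double bond. In the reactant the reacting atoms form an open chain, N8, C6, C4, N1, N5 in that sequence. N8 carries a methyl group and C6 carries the trimethylsilylmethyl group. C4 carries another methyl group and the diazo group, whose inner nitrogen N1 bears the positive formal charge and whose end N5 bears the negative one. The new bond closes a neutral five-membered ring, in which N8 now bears its methyl group, C6 and N5.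

The geometries come from B3LYP-D3(BJ)/def2-SVP; the barriers, electronic energies in the gas phase, count from the reactant at its lowest located minimum. From M06-2X/def2-TZVP to ωB97M-V/def2-TZVP this step's barrier goes from 11.3 kcal/mol to 9.0 kcal/mol: by -2.3 kcal/mol. Of its class 80 steps are computed alike: for them that move has a median of -2.4 kcal/mol, and eight of ten lie between -3.0 kcal/mol and -1.9 kcal/mol: this step lies inside that span. The barrier at ωB97M-V/def2-TZVP of a next step computed alike is estimated by its barrier at M06-2X/def2-TZVP with the class's median added, give or take 0.6 kcal/mol: in the class itself that held for eight of ten or more of the steps. With nothing added this step's barriers at M06-2X/def2-TZVP and at ωB97M-V/def2-TZVP lie 2.3 kcal/mol apart; adding the median gives 8.9 kcal/mol and leaves 0.1 kcal/mol: within the allowance. This step belongs to the 80 steps counted.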